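`C[N:5]=[N+:6]=[N-:1].C[C:8]#[C:7]c1cc(F)cc(F)c1`

A methyl group on N5, a second methyl group on C8 and a fluorinated phenyl ring on C7: these are the groups at the reacting atoms in `C[N:5]=[N+:6]=[N-:1].C[C:8]#[C:7]c1cc(F)cc(F)c1>>C[n:5]1[n:6][n:1][c:7](-c2cc(F)cc(F)c2)[c:8]1C`. As drawn, from left to right, this step is a 1,3-dipolar cycloaddition of an azide to an alkyne.

What is each molecule? The azide, `C[N:5]=[N+:6]=[N-:1]`, is methyl azide: a chain of three nitrogen atoms, N5, N6 and N1, with its methyl group at the N5 end. As drawn, N6 carries a formal positive charge and the terminal N1 a formal negative charge, and N5-N6 and N6-N1 are both double bonds. The alkyne, `C[C:8]#[C:7]c1cc(F)cc(F)c1`, has its triple bond between C8 and C7, and both of its ends are substituted. Its phenyl ring carries fluorine at the two positions meta to the alkyne.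

Which bonds must form? Two bonds form, one at each end of the nitrogen chain. N5-C8 joins the methyl-bearing nitrogen to the methyl-bearing alkyne carbon. N1-C7 joins the terminal nitrogen to the alkyne carbon that bears the phenyl ring.

What is new in the product? The product, `C[c:8]1[c:7](-c2cc(F)cc(F)c2)[n:1][n:6][n:5]1C`, has a ring of five atoms, three of nitrogen and two of carbon, and it is drawn with no formal charges. N5-N6 and N6-N1 are ring bonds there, and C8-C7 is a ring bond in place of the triple bond.

Both barriers are electronic energies in the gas phase, counted from the complex of the two partners, on geometries from B3LYP-D3(BJ)/def2-SVP.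

At B3LYP-D3(BJ)/def2-SVP this step's barrier is 22.5 kcal/mol, at B3LYP-D3(BJ)/def2-TZVP 24.6 kcal/mol: a move by +2.1 kcal/mol. Of its class 34 steps are computed alike: for them that move has a median of +2.0 kcal/mol, and eight of ten lie between +1.6 kcal/mol and +2.3 kcal/mol: this step lies inside that span. What carries over to a next step computed alike is the barrier at B3LYP-D3(BJ)/def2-SVP plus the class's median, with an allowance of 0.4 kcal/mol, as an estimate of the barrier at B3LYP-D3(BJ)/def2-TZVP: eight of ten or more of the counted steps lay inside. If nothing is added, this step's barrier at B3LYP-D3(BJ)/def2-SVP is 2.1 kcal/mol off the one at B3LYP-D3(BJ)/def2-TZVP; adding the median gives 24.5 kcal/mol and leaves 0.1 kcal/mol: within the allowance. This step is itself among the 34 steps counted.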